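`COC(OC)[N+:4](=[CH2:8])[B-:7](F)(F)[CH2:1]/[CH:9]=[CH:2]/C>>COC(OC)[N:4]([CH2:8][C@@H:2](C)[CH:9]=[CH2:1])[B:7](F)F`

`C/[CH:2]=[CH:9]/[CH2:1][B-:7](F)(F)[N+:4](C1CC1)=[CH2:8]>>C[C@H:2]([CH2:8][N:4](C1CC1)[B:7](F)F)[CH:9]=[CH2:1]`

The two reactions shown share their class: either one, taken from left to right as drawn, is a transfer of the allyl group from boron to the imine carbon within the adduct of an allylborane with an imine, over a ring of six, giving an aminoborane.

The single change between the two structures is the group on N4: the dimethoxymethyl member carries a carbon bearing two methoxy groups there, and the cyclopropyl member carries a three-membered carbon ring, joined through one of its ring carbons. On the left-hand side of each reaction stands the adduct. Its N4 is doubly bonded to the methylene carbon C8 and singly bonded to B7, with a positive formal charge on N4 and a negative one on B7. B7 also holds a butenyl chain through C1, and the double bond of that chain lies between C9 and C2. On the right-hand side stands the aminoborane, drawn with neutral N4 and B7 and ending in a terminal alkene. In both reactions C2-C8 is the new bond and C1-B7 is lost. N4-C8 drops to a single bond, C2-C9 drops to a single bond, and C9-C1 rises to a double bond. On both sides the varied group stands directly on N4, an atom whose bonds change, and N4 links it to C8 and B7.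

For both members the reaction energy is taken between the reactant and the product, each at its lowest located minimum, right-hand side less left-hand side; the four reaction energies are electronic energies, computed for the gas phase; at neither level is a structure relaxed again: reactants and products stand as optimised at B3LYP-D3(BJ)/def2-SVP; reaction energies are ranked with their signs, the more negative being the lower, and not ranked at 1.0 kcal/mol or less apart.

At M06-2X/def2-TZVP the dimethoxymethyl member shows a reaction energy of -27.9 kcal/mol, the cyclopropyl member one of -25.5 kcal/mol, so that the dimethoxymethyl member lies 2.4 kcal/mol lower.

The dimethoxymethyl member has a reaction energy of -28.0 kcal/mol at ωB97M-V/def2-TZVP, the cyclopropyl member one of -25.7 kcal/mol; the difference comes to 2.3 kcal/mol, and the lower value belongs to the dimethoxymethyl member.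

The cyclopropyl member's reaction energy less the dimethoxymethyl member's equals the energy of an exchange on paper, in which the cyclopropyl member's reaction runs forwards and the dimethoxymethyl member's backwards.

The shifts from M06-2X/def2-TZVP to ωB97M-V/def2-TZVP are -0.1 kcal/mol (the dimethoxymethyl member) and -0.2 kcal/mol (the cyclopropyl member): the difference goes from +2.4 kcal/mol to +2.3 kcal/mol, a change of 0.1 kcal/mol.

From 134 reactions of this class 182 pairs were formed and counted: 0.2 kcal/mol is the median size of a difference's change, 0.3 kcal/mol that of a reaction energy's shift; in eight pairs out of ten the change is 0.3 kcal/mol or less; a lower member can be named at M06-2X/def2-TZVP in 128 pairs: at ωB97M-V/def2-TZVP the same member is lower in 113, the other in none, and the call is too close in 15; this pair is one of the pairs counted for the class.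

Looking ahead to the next pair of this class, take the difference at ωB97M-V/def2-TZVP to be its value at M06-2X/def2-TZVP: within 0.3 kcal/mol of that value eight times out of ten; the lower member stays the lower in 113 of 128 pairs that can be ranked; one reaction energy alone shifts by 0.3 kcal/mol in the median, more than the 0.2 kcal/mol of a difference but short of double; whether either level is right in itself, these counts do not say.

Carried over unchanged, this pair's difference would be off by 0.1 kcal/mol, within the 0.3 kcal/mol allowed; the dimethoxymethyl member stays the lower member, at M06-2X/def2-TZVP and at ωB97M-V/def2-TZVP.

How often such an estimate holds was counted on some computed cases of the class; for further cases it may hold less often.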